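Let us read the drawing before anything else: `[H]/[O+:2]=[C-:4]/[CH2:5][C:9](=C)C>>C=[C:9](C)[C:4]([OH:2])=[CH2:5]`. In the reactant, C4 is the formally negative carbon, and it is bonded to the hydroxyl oxygen O2 and to the methylene carbon C5. C5 in turn is bonded to C9, and C9 bears a methyl group and a terminal methylene group. In the product, C9 sits on C4, and we find O2 as a plain hydroxyl group on C4. So C4-C9 forms and C9-C5 breaks. As drawn, C4-O2 drops to a single bond and C4-C5 rises to a double bond. The reacting atoms C4, C5 and C9 make a ring of three atoms at the saddle point.

What would one say from the structures alone? The forecaster reasoned that the oxygen lone pair stabilises C4 and should raise the cost of any shift to it. It thought that an alkenyl migrating group would do better than an alkyl one, because its pi system could interact with the empty orbital on C4. The forecaster argued that the conjugated product should make the step strongly exothermic, and it expected a moderate barrier from all this. From the exothermicity the forecaster inferred an early saddle point, where C9-C5 would be stretched only moderately and C4-C9 would still be long. Converting those lengths into bond orders, it expected the breaking of C9-C5 to be further along than the making of C4-C9.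

The RGD1 data set gives the saddle point and the energies: electronic energies at B3LYP-D3/TZVP in the gas phase, each side as the set optimised it. Ours, on the set's geometries, are the bond orders (Wiberg, IAO basis) and the IAO charges, at B3LYP-D3(BJ)/def2-SVP. The set assigned the saddle point to this reaction with a trained classifier, and it reports no path followed from it at a DFT level.

We begin with the three-atom ring at the saddle point, where C4-C9 at the transition state, 1.71 Å, is shorter than C9-C5, 1.78 Å. For the forming bond, the blind forecast of 1.95 Å for C4-C9 at the transition state was 0.24 Å too long. The forecast of 1.72 Å for C9-C5 was 0.06 Å too short, which counts as a hit. How much bonding does C9 have to each neighbour there? The analysis assigns a bond order of 0.64 for C4-C9 and a bond order of 0.58 for C9-C5. Turning to the two shares of change: the forecast that C9-C5 would be further along than C4-C9 at the transition state does not hold: at the transition state, C9-C5 is less advanced than C4-C9; by the shares of their change, 58% for C4-C9 and 40% for C9-C5. As for where the saddle point lies between the two sides, on average the two forming and breaking bonds stand at 49% of their change in bond order, and this is a central transition state.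

Now the energies. The climb comes out as a barrier above the reactant that comes to 27.7 kcal/mol. On that height, the blind forecast of 21.0 kcal/mol for the barrier was 6.7 kcal/mol too low. Setting the two sides against each other, we have a reaction energy that comes to -46.3 kcal/mol. The way back then faces a reverse barrier of 74.0 kcal/mol above the product.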